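`Clc1ccccc1[N:2]=[N+:3]=[N-:6].COC(=O)[CH:8]=[CH2:1]`

Five atoms make up the ring in which the bonds change: N2, N3 and N6 of the azide, C8 and C1 of the alkene. Drawn with its labels, the 2-chlorophenyl reaction is `Clc1ccccc1[N:2]=[N+:3]=[N-:6].COC(=O)[CH:8]=[CH2:1]>>COC(=O)[C@H:8]1[N:2](c2ccccc2Cl)[N:3]=[N:6][CH2:1]1`. The alkene partner is `[CH2:1]=[CH:8]C(=O)OC`, with the ester group on C8 and a methylene end at C1. Two new bonds form, N2-C8 and N6-C1, and a ring of five atoms closes. C8-C1 drops to a single bond, and N2-N3 drops to a single bond.

Now the one change. The azide `[N-:6]=[N+:3]=[N:2]c1ccccc1Cl` carries a chlorine on the aromatic ring, on the carbon next to the one that bears N2. The azide `[N-:6]=[N+:3]=[N:2]c1cccc(Cl)c1` has that chlorine moved one carbon round the ring. Everything else stays as it was, the alkene partner included. The aromatic ring stands directly on N2, an atom that gains a bond, while the chlorine stands on no reacting atom.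

Anyone choosing which azide to make has a few plain questions. How high is the barrier for each? Does shifting a chlorine around the ring show up at N2-C8, the new bond on the substituted nitrogen? Does it reach N6-C1 at the other end of the azide? And where does each reaction end up?

Energies come first. Unless something else is named, an energy here is an electronic energy at ωB97M-V/def2-TZVP on geometries from B3LYP-D3(BJ)/def2-SVP in the gas phase and a barrier is counted from the separated molecules. Taking the two azides in turn, from the 3-chlorophenyl member to the 2-chlorophenyl member the barrier in electronic energy above the separated molecules at ωB97M-V/def2-TZVP//B3LYP-D3(BJ)/def2-SVP in the gas phase goes down by 1.3 kcal/mol, from 15.6 kcal/mol to 14.3 kcal/mol.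

Next, the transition state of each member. In the 2-chlorophenyl transition state the ester carbonyl is s-cis, its oxygen on the same side of its bond to C8 as the double bond C8-C1, and in the 3-chlorophenyl transition state it is s-cis as well. Charges are IAO charges and bond orders are Wiberg bond orders in the IAO basis, at B3LYP-D3(BJ)/def2-SVP. The transition state is early in both members. The bond to check is N2-C8, on the atom that carries the aromatic ring. Then comes N6-C1, at the open end of the azide, and then the charges on N2, N6, C8 and C1, and how evenly the two new bonds form. The two members are about the same in the mean share of their change in bond order that the two forming bonds have made, the charge on N2, the charge on N6, the charge on C8, the charge on C1 and the synchronicity, all at the transition state.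

That leaves the products. Each is a five-membered ring with the aromatic ring on N2, the ester group on C8, and N3 and N6 joined by a double bond. The reaction energy in electronic energy between the separate, relaxed molecules of the two sides at ωB97M-V/def2-TZVP//B3LYP-D3(BJ)/def2-SVP in the gas phase for the 3-chlorophenyl member, -29.0 kcal/mol, is higher than that for the 2-chlorophenyl member, -30.4 kcal/mol.

For the reader who wants the barrier from the calculation that built the geometries, the barrier in electronic energy above the separated molecules at B3LYP-D3(BJ)/def2-SVP in the gas phase for the 3-chlorophenyl member, 8.6 kcal/mol, and that for the 2-chlorophenyl member, 8.3 kcal/mol, are about the same.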